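At the reactant end of the path no bond has started to change, and two molecules stand unjoined: the ketene `C[CH:6]=[C:5]=O` and the aldehyde `CC(C)[CH:8]=[O:3]`. The whole change as drawn is `C[CH:6]=[C:5]=O.CC(C)[CH:8]=[O:3]>>CC(C)[C@H:8]1[C@H:6](C)[C:5](=O)[O:3]1`. As drawn, from left to right, this step is a [2+2] cycloaddition of a ketene with a carbonyl compound to a beta-lactone.

In the ketene, C6 and C5 are joined by a double bond, and C5 carries a second double bond to a terminal oxygen atom. C5 has just these two neighbours and bears no further group. C6 bears a methyl group and one hydrogen atom. In the aldehyde, C8 and O3 are joined by a double bond. C8 bears one hydrogen atom and an isopropyl group, whose branching carbon stands directly next to C8 and holds two methyl groups. O3 is terminal and bears nothing further.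

Four atoms take part in the change, two from each molecule: C6 and C5 from the ketene, C8 and O3 from the aldehyde. Two bonds form. C6-C8 forms as a new carbon-carbon bond between the methyl-bearing carbon of the ketene and the carbonyl carbon of the aldehyde. C5-O3 forms as a new carbon-oxygen bond between the inner carbon of the ketene and the aldehyde oxygen. C6-C5 drops to a single bond, and C8-O3 drops to a single bond. The double bond from C5 to its terminal oxygen is still drawn in the product, and no hydrogen atom moves.

The ring of the product holds four atoms, in the sequence C8, C6, C5, O3, and O3 is bonded back to C8. The ester group of the product consists of C5, its terminal oxygen and O3. C6 carries C5, C8, the methyl group and a hydrogen atom. C8 carries C6, O3, the isopropyl group and a hydrogen atom. The methyl and isopropyl groups thus stand on neighbouring ring carbons, and C6 and C8 are both stereocentres in the product as drawn, each with four different neighbours.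

Energies are electronic, at B3LYP-D3(BJ)/def2-SVP in the gas phase, counted from the complex of the two partners; how far a bond has come means the share made of its change in Wiberg bond order between the path's two ends. The step has a barrier of 23.0 kcal/mol and a reaction energy of -30.3 kcal/mol. The saddle point has C6-C8 at 2.40 Å (bond order 0.29) and C5-O3 at 1.71 Å (bond order 0.50). At the saddle point the two forming bonds have come 39% of their way on the mean; its class, 342 steps computed alike, has a median of 34%, with eight of ten from 29% to 41%: this step lies inside that span. Cut in two at their median reaction energy, -30.7 kcal/mol, these steps part so: the more downhill half has its saddle points at a median of 32%, the other half at 36%: 4 points apart, the more downhill half the less far along, but step by step the tie is weak (a correlation of +0.33 between reaction energy and progress; under +0.50): in this class the two halves do not part clearly; this step is of the less downhill half. Its class beside two others computed alike, in the order of their median reaction energies; each gives that median and the median of how far the bonds have come at the saddle points: 145 steps of the kind a 1,3-dipolar cycloaddition of an azide to an alkyne: -66.6 kcal/mol, 22%; this step's own class, 342 steps: -30.7 kcal/mol, 34%; 210 steps of the kind an electrocyclic ring opening of a cyclobutene: -9.5 kcal/mol, 45%. Eight of ten or more of the steps of this step's class keep within 7 points of its median; allow for as much on a next step of the class.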